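`C[SiH:2](C)[C@@H:9]1[CH:8]=[CH:7][CH:5]=[C:6]1c1ccc(Br)cc1`

Si2-C8 forms and Si2-C9 breaks in the same step, and the silicon keeps all its other bonds. The silicon passes from one ring carbon to the next carbon of the same ring. The reactant is `C[SiH:2](C)[C@@H:9]1[CH:8]=[CH:7][CH:5]=[C:6]1c1ccc(Br)cc1`. It is a cyclopentadiene, a five-membered carbon ring with two double bonds and one saturated carbon. The saturated carbon is C9, which carries one hydrogen and the dimethylsilyl group. Si2 holds two methyl groups and one hydrogen, and these three stay on it throughout. One double bond of the ring joins C8 and C7, the other joins C5 and C6, and a single bond joins C7 and C5. C9 has two ring neighbours, C6 and C8. C6 carries a para-bromophenyl group, a benzene ring with bromine opposite its point of attachment, whereas C8, C7 and C5 each carry one hydrogen. The aryl group therefore stands next to the carbon that silicon leaves, and silicon moves to C8, the neighbour that bears hydrogen.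

The double bonds of the ring shift in the same step. C9-C6 rises to a double bond and C7-C5 rises to a double bond, and C8-C7 drops to a single bond and C5-C6 drops to a single bond. The product is `C[SiH:2](C)[C@H:8]1[CH:9]=[C:6](c2ccc(Br)cc2)[CH:5]=[CH:7]1`, again a cyclopentadiene. Its saturated carbon is C8, which holds the dimethylsilyl group and its own hydrogen. C9 keeps its hydrogen and is now a doubly bonded ring carbon. The para-bromophenyl group stays on C6, and in the product C9 stands between C6 and the silicon-bearing carbon. Reactant and product are isomers.

A card of this reaction's class is counted over 43 reactions that we have computed ourselves, each with a path that joins its two ends; each is, as drawn, a [1,5]-sigmatropic shift of a silyl group around a cyclopentadiene ring; all of them are computed here along the path that moves the silyl group from the saturated ring carbon to the neighbouring ring carbon on the side away from the ring's other group, and start from a 5-(dimethylsilyl)cyclopentadiene with a group at position 1, a 5-silylcyclopentadiene with a group at position 1 or a 5-(trimethylsilyl)cyclopentadiene with a group at position 1; the card was counted without this reaction, of which the same holds. At ωB97M-V/def2-TZVP//B3LYP-D3(BJ)/def2-SVP in the gas phase, all energies are electronic; a barrier counts from the minimum at the reactant end of the path. On the card the middle eight tenths of the barriers run from 12.3 kcal/mol to 14.3 kcal/mol, around a median of 12.8 kcal/mol: that median is the estimate for this reaction. As an estimate for a member left out, the median of the others has a mean absolute error of 0.7 kcal/mol; for 91% of the members it lies within two kcal/mol. Calculated, this reaction's barrier is 13.2 kcal/mol. This barrier lies inside the span in which eight of ten of the card's barriers lie. The estimate came out 0.4 kcal/mol too low, a miss about as large as the card's mean error of 0.7 kcal/mol. At the saddle point, Si2-C8 measures 2.14 Å to 2.20 Å in eight of ten of the card's reactions; the estimate, their median, is 2.15 Å, the calculated length 2.18 Å, 0.03 Å apart; Si2-C9 measures 2.14 Å to 2.19 Å in eight of ten of the card's reactions; the estimate, their median, is 2.16 Å, the calculated length 2.19 Å, 0.03 Å apart. By how far its bonds have changed, this is a central transition state.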